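Which groups sit on the reacting atoms? In the nitro member, `C/[N:7]=[C:1](\C)[O:4][c:9]1ccccc1[N+](=O)[O-]`, C1 carries a methyl group and is joined to O4 and to N7, with a double bond to N7 as drawn. N7 carries a methyl group of its own. O4 links C1 to the ring carbon C9, and the ring position next to C9 carries the group that varies.

What happens to these atoms? For the nitro member the whole change is `C/[N:7]=[C:1](\C)[O:4][c:9]1ccccc1[N+](=O)[O-]>>C[N:7]([C:1](C)=[O:4])[c:9]1ccccc1[N+](=O)[O-]`. C9-N7 forms and C9-O4 breaks. C1-N7 drops to a single bond and O4-C1 rises to a double bond. The ring thus passes from O4 to N7, and the product has N7 bonded to its methyl group, to C1 and to C9. All four members make these same changes at the same labelled atoms.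

What differs from member to member? Only the group on the ring carbon next to C9. It is the nitro group in `C/[N:7]=[C:1](\C)[O:4][c:9]1ccccc1[N+](=O)[O-]`, a fluorine atom in `C/[N:7]=[C:1](\C)[O:4][c:9]1ccccc1F`, the acetyl group in `C/[N:7]=[C:1](\C)[O:4][c:9]1ccccc1C(C)=O` and the methyl group in `C/[N:7]=[C:1](\C)[O:4][c:9]1ccccc1C`. As drawn, the nitro member and the acetyl member form a pair, each with an oxygen double-bonded to the atom that stands on the ring. The fluoro member has a single atom there, and the methyl member has a carbon bearing three hydrogens. In every member the group stands on the same ring position, and it is bonded to none of C1, O4 or N7.

What should that group do to the barrier? The forecaster pictured a nucleophilic aromatic substitution at C9, with N7 as the nucleophile and O4 as the leaving group. The forecaster reasoned that the ring would have to accept negative charge at the transition state. It reasoned that the barrier should depend on how well the neighbouring group could stabilise that charge. The forecaster judged that the nitro group would be the strongest acceptor and that it would give the lowest barrier. It thought that direct conjugation would carry the charge onto the oxygens of that group. The acetyl group should come next, as a somewhat weaker acceptor that would take the charge onto its carbonyl oxygen. The forecaster judged that the fluoro group would withdraw only through its bonds and that it would stand third. The methyl group should donate density and should give the highest barrier of the four.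

How high are the barriers? What follows is electronic energy at ωB97M-V/def2-TZVP on geometries from B3LYP-D3(BJ)/def2-SVP in the gas phase wherever nothing else is named, with each barrier counted from the reactant at its lowest located minimum. The blind forecast that the barriers would rise in the order the nitro member, the acetyl member, the fluoro member and the methyl member holds as far as the calculation tells them apart: in rising order of the barrier in electronic energy above the reactant at its lowest located minimum at ωB97M-V/def2-TZVP//B3LYP-D3(BJ)/def2-SVP in the gas phase: the nitro member, 32.1 kcal/mol, and the acetyl member, 32.6 kcal/mol, about the same; the fluoro member, 41.2 kcal/mol; the methyl member, 42.5 kcal/mol. The calculation finds a range of 10.4 kcal/mol between the lowest and the highest value of the barrier in electronic energy above the reactant at its lowest located minimum at ωB97M-V/def2-TZVP//B3LYP-D3(BJ)/def2-SVP in the gas phase in the series.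

Where do the reacting atoms stand at the transition state? At the new bond, in the optimised structures, in rising order of the length of C9-N7 at the transition state: the acetyl member, 1.76 Å, and the nitro member, 1.76 Å, about the same; the fluoro member, 1.81 Å; the methyl member, 1.86 Å. Does the C9-N7 distance go along with the barrier?

Among the four members, in every pair that differs in both, the lower barrier in electronic energy above the reactant at its lowest located minimum at ωB97M-V/def2-TZVP//B3LYP-D3(BJ)/def2-SVP in the gas phase goes with the shorter C9-N7 distance at the transition state.

Then C9-O4, the bond that breaks. In rising order of the length of C9-O4 at the transition state: the nitro member, 1.56 Å, and the acetyl member, 1.57 Å, about the same; the fluoro member, 1.68 Å; the methyl member, 1.75 Å. And the C9-O4 distance, does it go along with the barrier?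

Among the four members, in every pair that differs in both, the lower barrier in electronic energy above the reactant at its lowest located minimum at ωB97M-V/def2-TZVP//B3LYP-D3(BJ)/def2-SVP in the gas phase goes with the shorter C9-O4 distance at the transition state.

Now the reaction energies. In the calculation the rearrangement ends with a reaction energy for the nitro member of -17.1 kcal/mol in electronic energy between the separate, relaxed molecules of the two sides at ωB97M-V/def2-TZVP//B3LYP-D3(BJ)/def2-SVP in the gas phase. Next comes a reaction energy for the acetyl member of -18.8 kcal/mol in electronic energy between the separate, relaxed molecules of the two sides at ωB97M-V/def2-TZVP//B3LYP-D3(BJ)/def2-SVP in the gas phase. Then comes a reaction energy for the methyl member of -19.4 kcal/mol in electronic energy between the separate, relaxed molecules of the two sides at ωB97M-V/def2-TZVP//B3LYP-D3(BJ)/def2-SVP in the gas phase. There is also a reaction energy for the fluoro member of -20.1 kcal/mol in electronic energy between the separate, relaxed molecules of the two sides at ωB97M-V/def2-TZVP//B3LYP-D3(BJ)/def2-SVP in the gas phase. Does the reaction energy go along with the barrier here?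

Among the four members, in every pair that differs in both, the lower barrier in electronic energy above the reactant at its lowest located minimum at ωB97M-V/def2-TZVP//B3LYP-D3(BJ)/def2-SVP in the gas phase goes with the higher reaction energy between the separate, relaxed molecules of the two sides; in two further pairs the barrier differs though the reaction energy does not.

Beyond the lengths, what has become of the two bonds at the transition state? By bond order is meant the Wiberg bond order in the IAO basis, at B3LYP-D3(BJ)/def2-SVP. In rising order of the share of its change in bond order that C9-N7 has made at the transition state: the methyl member, 49%, and the fluoro member, 50%, about the same; the acetyl member, 56%, and the nitro member, 56%, about the same. On the side of the bond that breaks, in rising order of the share of its change in bond order that C9-O4 has made at the transition state: the nitro member, 29%, and the acetyl member, 30%, about the same; the fluoro member, 41%, and the methyl member, 44%, about the same.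

How do the two bonds stand against each other within one member? Computed for the nitro member, at the transition state of the nitro member, C9-N7 is further along than C9-O4. Likewise, at the transition state of the acetyl member, C9-N7 is further along than C9-O4. For the series as a whole, the transition state is central in all four members.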